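Start from the reactant as drawn, `C[C:5]([O:1][C@H:3](c1ccoc1)[CH:6]=[CH2:7])=[CH2:8]`. O1 links two carbons. One is C5, which carries a methyl group and a double bond to the methylene end C8. The other is C3, a stereocentre that carries a furan ring attached through one of its carbons, and a vinyl group made of C6 and the methylene end C7. In the product, `C[C:5](=[O:1])[CH2:8][CH2:7]/[CH:6]=[CH:3]/c1ccoc1`, O1 belongs to a methyl ketone at C5, and the furan ring sits on an alkene carbon.

Which bonds must change to get from one to the other? C8-C7 forms and O1-C3 breaks. C5-O1 rises to a double bond, and so does C3-C6. C8-C5 drops to a single bond, and so does C6-C7. The reacting atoms O1, C5, C8, C7, C6 and C3 form a ring of six atoms at the transition state, and its shape is a boat.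

What would one expect from these structures alone? The forecaster reasoned that the furan ring on C3 could stabilise whatever character develops at that carbon as the bond to oxygen lengthens. It thought that the methyl group on C5 would help the developing carbonyl a little. The forecaster concluded that O1-C3 should therefore run ahead of C8-C7. The forecaster judged the step to be exothermic, so that the transition state should not be late, and it reasoned that the ring's help on the breaking side would put it centrally. The forecaster assumed that the cyclic array would keep both changes coupled, so that the path should run as a single smooth stage. For the height, the forecaster argued that a boat should cost somewhat more than the chair alternative, and it pitched its estimate accordingly.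

Two conventions come before any number. On energies, what follows is electronic energy at B3LYP-D3(BJ)/def2-SVP in the gas phase wherever nothing else is named, with each barrier counted from the minimum at the reactant end of the path. On the bonds, bond orders are Wiberg bond orders in the IAO basis and charges are IAO charges.

Where do the two ends C8 and C7 stand at the start of the stretch, and how is the bond from C3 to oxygen there? 1% into the stretch of the path in which the bonds change, the electronic energy at B3LYP-D3(BJ)/def2-SVP in the gas phase stands at 13.0 kcal/mol above the minimum at the reactant end of the path; C8-C7 is 2.93 Å long (bond order 0.02), O1-C3 is 1.50 Å long (0.84).

How high is the top? The path reaches a barrier in electronic energy above the minimum at the reactant end of the path at B3LYP-D3(BJ)/def2-SVP in the gas phase that comes to 23.2 kcal/mol. Single-point energies on the same geometries give a barrier in electronic energy above the minimum at the reactant end of the path at ωB97M-V/def2-TZVP//B3LYP-D3(BJ)/def2-SVP in the gas phase that comes to 31.0 kcal/mol. Regarding this height, the blind forecast of 29.0 kcal/mol for the barrier in electronic energy above the minimum at the reactant end of the path at B3LYP-D3(BJ)/def2-SVP in the gas phase was 5.8 kcal/mol too high.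

Where on the path does that top lie? The blind forecast that the transition state would be central holds: judged by how far the bond changes have come, the transition state is central.

Do the two sigma bonds change one after the other? On the sequence: the forecast that O1-C3 would change before C8-C7 along the path holds: along the path O1-C3 changes before C8-C7.

Beyond the top, the thing to look at is again the pair of distances, between the two methylene carbons and between C3 and the oxygen. 76% into the stretch of the path in which the bonds change, the electronic energy at B3LYP-D3(BJ)/def2-SVP in the gas phase stands at 10.0 kcal/mol above the minimum at the reactant end of the path; C8-C7 is 2.05 Å long (bond order 0.70), O1-C3 is 2.34 Å long (0.07).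

Is there any pause on the way? As to the form of the profile, the blind forecast that the path would run in one stage holds: the path has a single stage.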